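Take the structures as drawn and read them with me: `CC[C:6]#[N+:4][S-:1].C[C:5](C)=[CH:8]CC#N>>CC[C:6]1=[N:4][S:1][C:5](C)(C)[C@H:8]1CC#N`. What sits on the reacting atoms of the first molecule? You have an ethyl group on C6, and C6 is joined by a triple bond to N4, which carries a formal plus charge. N4 is bonded to S1, which carries a formal minus charge and has no other neighbour. So you are looking at a chain of three atoms, C6, N4 and S1, with a carbon at one end and a sulfur at the other. What about the second molecule? Its carbon-carbon double bond runs between C5 and C8. C5 bears two methyl groups, and C8 bears one hydrogen and a methylene group that carries a cyano group. That cyano group stands unchanged on the right-hand side, and so does the ethyl group.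

Now turn to the product. What do you find there? A five-membered ring. Walk round it with me: from S1 to N4, on to C6, on to C8, on to C5 and back to S1. Where are the formal charges? The product as drawn carries none. Each end of the three-atom chain has taken one carbon of the double bond: C6-C8 is a new bond, and S1-C5 is a new bond. And the multiple bonds? C8-C5 drops to a single bond, and C6-N4 is drawn as a double bond where the left-hand side has a triple bond. C5 now holds S1 and its two methyl groups, and C8 keeps its hydrogen and its cyano-bearing methylene group. All of this happens in one step, through one saddle point. How high is the barrier at that saddle point?

Each number in a solvent rests on single points at the gas-phase geometries, in electronic energy at B3LYP-D3(BJ)/def2-SVP, and is set against the gas phase; the barrier is counted from the complex of the two partners; up to 0.5 kcal/mol counts as about the same. For this step the calculation gives a barrier of 17.2 kcal/mol in the gas phase. In the conductor-like model acetonitrile lowers the barrier by 0.3 kcal/mol and toluene lowers it by 0.1 kcal/mol: both count as about the same as in the gas phase. In SMD acetonitrile raises the barrier by 0.2 kcal/mol and toluene raises it by 1.1 kcal/mol: the first counts as about the same as in the gas phase. The two continuum models part most for toluene: SMD gives a barrier 1.2 kcal/mol higher than the conductor-like model. The charges are IAO charges. The labelled atoms are C6, N4 and S1 of the three-atom chain and C5 and C8 of the double bond, and at them C6-C8 and S1-C5 form, C8-C5 drops to a single bond, and C6-N4 goes from triple to double as drawn. The labelled atoms bear about as much charge, whatever its sign, at the transition state as at the reactant end of the path. Of every 100 steps computed alike whose labelled atoms bear about as much charge, signs aside, at the transition state, acetonitrile in the conductor-like model lowers the barrier in 46, leaves it about the same in 36 and raises it in 18: this step is one of the 36 with about the same barrier; in SMD acetonitrile leaves this step's barrier about the same.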